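`C/[N+:1]([CH2-:7])=[CH:5]\C#N.CS[C:2]#[CH:3]`

Two carbon-carbon bonds have to be made here: C5-C3 forms and C7-C2 forms. Nothing is broken outright. The two partners are `C/[N+:1]([CH2-:7])=[CH:5]\C#N`, in which the positively charged N1 carries a methyl group and sits between the negatively charged methylene C7 and the carbon C5 that bears the cyano group, and the alkyne `CS[C:2]#[CH:3]`, in which C2 carries the methylthio group and C3 carries a hydrogen. The product is `CS[C:2]1=[CH:3][C@H:5](C#N)[N:1](C)[CH2:7]1`, a five-membered ring made of N1, C7, C2, C3 and C5. As drawn, C3-C2 drops to a double bond in that ring, N1-C5 drops to a single bond, and the formal charges on N1 and C7 are gone.

The drawing tells which atoms end up joined. It leaves several things open. Do the two new bonds change together or one after the other? Where on the way does the transition state lie? How high is the climb to it?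

To talk about any of this, two conventions are needed. On the bonding side, by bond order is meant the Wiberg bond order in the IAO basis, by charge the IAO charge. On the energy side, the level is B3LYP-D3(BJ)/def2-SVP in the gas phase and the energies are given in electronic energy, unless something else is named; a barrier is counted from the complex of the two partners.

Start with the question of sequence. The two ends of the three-atom partner are different, one a bare methylene and one a carbon with a cyano group, and the two alkyne carbons are different as well. In the calculation, along the path C5-C3 and C7-C2 change together.

Next comes the top of the hill. The things to look at there are the two gaps between the partners and the amount of bonding already across each of them. The calculation finds that at 32% of the stretch of the path in which the bonds change the electronic energy at B3LYP-D3(BJ)/def2-SVP in the gas phase is 4.1 kcal/mol above the complex of the two partners, with C5-C3 at 2.42 Å (bond order 0.22), C7-C2 at 2.46 Å (0.21).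

That point is the saddle point itself, and the climb comes out as a barrier of 4.1 kcal/mol in electronic energy above the complex of the two partners at B3LYP-D3(BJ)/def2-SVP in the gas phase. A second energy evaluation on the same geometries yields a barrier of 5.0 kcal/mol in electronic energy above the complex of the two partners at ωB97M-V/def2-TZVP//B3LYP-D3(BJ)/def2-SVP in the gas phase.

What remains is the product end of the path. There the ring is the thing to watch: the lengths of the two new ring bonds, their bond orders, and where the energy now stands against the complex from which everything is counted. Close to the end of the computed path, at 97% of the stretch of the path in which the bonds change the electronic energy at B3LYP-D3(BJ)/def2-SVP in the gas phase is 47.4 kcal/mol below the complex of the two partners, with C5-C3 at 1.69 Å (bond order 0.90), C7-C2 at 1.62 Å (0.93).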